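Which way round does the ring close when these two molecules meet, and how high is the barrier each way?

Let us begin with what the drawings tell us. In `c1ccc([C:9]#[N+:6][CH2-:7])cc1`, C9 carries a phenyl group and is bonded to N6, the atom with the positive formal charge; N6 is bonded in turn to C7, a bare methylene end with the negative formal charge. In `Fc1c(F)c(F)c([C:8]#[CH:3])c(F)c1F`, C8 and C3 share a triple bond. C8 carries a pentafluorophenyl ring, and C3 carries only a hydrogen.

Each partner offers two ends, so there are two ways to pair them. Either way two new bonds form, and a five-membered ring results. On the path called substituted carbon at unsubstituted carbon, drawn as `c1ccc([C:9]#[N+:6][CH2-:7])cc1.Fc1c(F)c(F)c([C:8]#[CH:3])c(F)c1F>>Fc1c(F)c(F)c([C:8]2=[CH:3][C:9](c3ccccc3)=[N:6][CH2:7]2)c(F)c1F`, C9-C3 forms and C7-C8 forms. Here the phenyl-bearing carbon meets the bare alkyne end, and the methylene end meets the carbon with the pentafluorophenyl ring. On the path called substituted carbon at substituted carbon, drawn as `c1ccc([C:9]#[N+:6][CH2-:7])cc1.Fc1c(F)c(F)c([C:8]#[CH:3])c(F)c1F>>Fc1c(F)c(F)c([C:8]2=[CH:3][CH2:7][N:6]=[C:9]2c2ccccc2)c(F)c1F`, C9-C8 forms and C7-C3 forms. Here the two carbons with aryl groups meet, and the methylene end meets the bare alkyne end.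

What would one expect from the structures alone? The forecaster reasoned that the ylide would attack through C7, but was probably mistaken in taking that for its nucleophilic end, which in a nitrile ylide like this one is usually the nitrile carbon, C9. The forecaster reasoned that the pentafluorophenyl ring would pull electron density out of the triple bond and leave C3 as the electrophilic site. On these premises, the forecaster thought that pairing C7 with C3 would be the electronically matched choice. The forecaster expected that bringing the two substituted carbons together would offset part of that gain. The forecaster expected that the substituted carbon at substituted carbon path would have the lower barrier, and it guessed a definite gap between the two paths.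

Energies are given in electronic energy at ωB97M-V/def2-TZVP//B3LYP-D3(BJ)/def2-SVP in the gas phase, unless something else is named, and a barrier is counted from the separated molecules. As to the order of the two paths, the blind forecast that the substituted carbon at substituted carbon path would have the lower barrier holds: the barrier in electronic energy above the separated molecules at ωB97M-V/def2-TZVP//B3LYP-D3(BJ)/def2-SVP in the gas phase on the substituted carbon at unsubstituted carbon path, 5.8 kcal/mol, is higher than that on the substituted carbon at substituted carbon path, 4.1 kcal/mol. The blind forecast of 2.0 kcal/mol for the gap by which the substituted carbon at substituted carbon path would lie below the other, both barriers taken in electronic energy above the separated molecules at ωB97M-V/def2-TZVP//B3LYP-D3(BJ)/def2-SVP in the gas phase, came out 0.3 kcal/mol too large, which counts as a hit.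

In the calculation, the barrier in electronic energy above the separated molecules at ωB97M-V/def2-TZVP//B3LYP-D3(BJ)/def2-SVP in the gas phase of the substituted carbon at unsubstituted carbon path lies 1.7 kcal/mol above that of the substituted carbon at substituted carbon path. The substituted carbon at substituted carbon path is favoured over the substituted carbon at unsubstituted carbon path, of the paths computed. For the level behind the geometries, the barrier in electronic energy above the separated molecules at B3LYP-D3(BJ)/def2-SVP in the gas phase on the substituted carbon at unsubstituted carbon path, 1.4 kcal/mol, is higher than that on the substituted carbon at substituted carbon path, -2.1 kcal/mol. Turning from the barriers to the products, the reaction energy in electronic energy between the separate, relaxed molecules of the two sides at ωB97M-V/def2-TZVP//B3LYP-D3(BJ)/def2-SVP in the gas phase on the substituted carbon at unsubstituted carbon path, -98.5 kcal/mol, is lower than that on the substituted carbon at substituted carbon path, -97.2 kcal/mol.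

Look now at the saddle points themselves. The charges are IAO charges and the bond orders are of Wiberg's kind, in the IAO basis, at B3LYP-D3(BJ)/def2-SVP. The transition state is early in both paths. In the optimised structure, C7-C8 at the transition state of the substituted carbon at unsubstituted carbon path, 2.75 Å, is longer than C9-C3, 2.31 Å. On the other path, C7-C3 at the transition state of the substituted carbon at substituted carbon path, 2.35 Å, is shorter than C9-C8, 2.64 Å.

The charges can be set side by side as well, beginning with the carbon that bears the phenyl group: the charge on C9 at the transition state of the substituted carbon at unsubstituted carbon path, 0.05 e, is more negative than that at the transition state of the substituted carbon at substituted carbon path, 0.12 e. At the methylene end, the calculation has C7 with a charge of -0.25 e at the transition state of the substituted carbon at unsubstituted carbon path and C7 with a charge of -0.27 e at the transition state of the substituted carbon at substituted carbon path.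

Does the barrier go along with the charge on C9 at the transition state?

In this pair the lower barrier in electronic energy above the separated molecules at ωB97M-V/def2-TZVP//B3LYP-D3(BJ)/def2-SVP in the gas phase goes with the more positive charge on C9 at the transition state.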